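`FC(F)(F)[C:3]#[N+:1][O-:7].CC[C:6](C)=[S:2]`

Two new bonds have to be made, C3-S2 and O7-C6, and the reaction as drawn, `FC(F)(F)[C:3]#[N+:1][O-:7].CC[C:6](C)=[S:2]>>CC[C@:6]1(C)[O:7][N:1]=[C:3](C(F)(F)F)[S:2]1`, shows where they close. As drawn, from left to right, this step is a 1,3-dipolar cycloaddition of a nitrile oxide to a thiocarbonyl group. In the nitrile oxide `FC(F)(F)[C:3]#[N+:1][O-:7]`, C3 carries the trifluoromethyl group and is triply bonded to N1, and N1 is bonded to O7; N1 bears a formal positive charge and O7 a formal negative charge. In the thiocarbonyl compound `CC[C:6](C)=[S:2]`, C6 carries a methyl and an ethyl group and is doubly bonded to S2. The drawing shows no bond broken outright: S2-C6 drops to a single bond, and C3-N1 drops to a double bond. The new ring, in `CC[C@:6]1(C)[O:7][N:1]=[C:3](C(F)(F)F)[S:2]1`, has five atoms: S2 stands between C3 and C6, O7 between C6 and N1, and N1 is joined to C3. The trifluoromethyl group stays on C3, and C6 now carries four different groups, so it is a stereocentre. The formal charges on N1 and O7 are absent from the ring as drawn.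

What is open is how high the path climbs, where its transition state lies, and how the two new bonds share out their change. To follow this, energies and bond orders are needed. The level is B3LYP-D3(BJ)/def2-SVP in the gas phase and the energies are given in electronic energy, unless something else is named; a barrier is counted from the complex of the two partners. Throughout, by bond order is meant the Wiberg bond order in the IAO basis. The bonds to watch along the path are C3-S2 and O7-C6. In the calculation, at 25% of the stretch of the path in which the bonds change the electronic energy at B3LYP-D3(BJ)/def2-SVP in the gas phase is 7.0 kcal/mol above the complex of the two partners, with C3-S2 at 2.45 Å (bond order 0.24), O7-C6 at 2.60 Å (0.12). Where does the transition state lie? The transition state lies at 28% of the stretch of the path in which the bonds change. How high does it stand? The step has a 7.1 kcal/mol barrier in electronic energy above the complex of the two partners at B3LYP-D3(BJ)/def2-SVP in the gas phase. Beside it stands a 9.2 kcal/mol barrier in electronic energy above the complex of the two partners at ωB97M-V/def2-TZVP//B3LYP-D3(BJ)/def2-SVP in the gas phase. How far have the two forming bonds come at that point? The two forming bonds have made 21% of their change in bond order at the transition state, on average: by that measure (under 40% early, over 60% late) it is early; where it lies on the way, in per cent of the stretch, is another measure. Do C3-S2 and O7-C6 change together or one after the other? Along the path C3-S2 changes before O7-C6. Bond by bond, C3-S2 is half changed at 44% of the stretch of the path in which the bonds change, and O7-C6 is half changed at 62% of that stretch. The path has a single stage. C3-S2 and O7-C6 are the bonds to read once more, toward the close of the stretch. At 98% of the stretch of the path in which the bonds change the electronic energy at B3LYP-D3(BJ)/def2-SVP in the gas phase is 31.9 kcal/mol below the complex of the two partners, with C3-S2 at 1.81 Å (bond order 1.01), O7-C6 at 1.57 Å (0.83). The point at 98% of that stretch is not the path's end: its energy stands 6.5 kcal/mol above the minimum at the product end of the path. The path has a reaction energy in electronic energy between the minima at the two ends of the path at B3LYP-D3(BJ)/def2-SVP in the gas phase that comes to -38.4 kcal/mol. This step's reaction energy is better taken from ωB97M-V/def2-TZVP, which on the same geometries gives -48.7 kcal/mol.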